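Let us start with what stands on the board. The reactant is `C/N=[C:8](O)/[C:7](=[CH:9]/C)[NH2:1]`. C7 carries the amino nitrogen N1, is doubly bonded to C9, and holds C8 by a single bond. C9 bears a hydrogen and a methyl group. C8 carries a hydroxyl group and is doubly bonded to a nitrogen that has its own methyl group. The product is `C/N=[C:8](\O)[CH:9](C)[C-:7]=[NH2+:1]`. There C8 sits on C9, and C7 is drawn with a negative formal charge next to a positively charged N1.

What must happen is plain from the two drawings. C8-C9 forms. C8-C7 breaks. C7-C9 drops to a single bond, and C7-N1 rises to a double bond. The three carbons C7, C8 and C9 make up a ring of three atoms at the transition state, with C8 as the migrating carbon.

What would one expect from the structures alone? The forecaster reasoned that a conjugated starting material would be turned into a much less stable species with formal charges. It reasoned that nothing would screen those charges. The forecaster concluded that the transition state should look like the product and should therefore be late. The forecaster pictured a single bridged geometry for C8, so it expected one continuous stage. It thought that neither of the two bonds to C8 would lead the other. The forecaster argued that the barrier should be the reaction energy plus the intrinsic barrier of the reverse shift.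

Now we walk along the path. Two conventions come before the walk: what follows is electronic energy at B3LYP-D3(BJ)/def2-SVP in the gas phase wherever nothing else is named, with each barrier counted from the minimum at the reactant end of the path, and the bond orders are of Wiberg's kind, in the IAO basis.

Where does C8 stand between its two partners near the start of the stretch? The calculation gives us this much: 26% into the stretch of the path in which the bonds change, the electronic energy at B3LYP-D3(BJ)/def2-SVP in the gas phase stands at 51.3 kcal/mol above the minimum at the reactant end of the path; C8-C9 is 2.06 Å long (bond order 0.18), C8-C7 is 1.49 Å long (0.95).

Next we look for the top of the path and ask how the two bonds of C8 compare there. At the top, 62% into that stretch the energy stands at 66.3 kcal/mol; C8-C9 is 1.67 Å long (bond order 0.65), C8-C7 is 1.66 Å long (0.64). The climb comes out as a barrier of 66.3 kcal/mol in electronic energy above the minimum at the reactant end of the path at B3LYP-D3(BJ)/def2-SVP in the gas phase. On the same geometries the calculation gives a barrier of 66.9 kcal/mol in electronic energy above the minimum at the reactant end of the path at ωB97M-V/def2-TZVP//B3LYP-D3(BJ)/def2-SVP in the gas phase. On the height, the blind forecast of 63.0 kcal/mol for the barrier in electronic energy above the minimum at the reactant end of the path at B3LYP-D3(BJ)/def2-SVP in the gas phase came out 3.3 kcal/mol too low.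

How is the top placed among the bond changes? On that question, the blind forecast that the transition state would be late does not hold: judged by how far the bond changes have come, the transition state is central.

Then the sequence of the two bonds at C8. The calculation finds that C8-C9 is half changed at 51% of the stretch of the path in which the bonds change, while C8-C7 is half changed at 69% of that stretch. On the sequence, the blind forecast that the two bonds would change together along the path does not hold: along the path C8-C9 changes before C8-C7.

What remains is the product end, where we look at the old link of C8 and at the energy that is left. There, 99% into the stretch of the path in which the bonds change, the electronic energy at B3LYP-D3(BJ)/def2-SVP in the gas phase stands at 50.5 kcal/mol above the minimum at the reactant end of the path; C8-C9 is 1.54 Å long (bond order 0.91), C8-C7 is 2.13 Å long (0.09).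

Last, the number of stages on the way across: the blind forecast that the path would run in one stage holds: the path runs in one stage.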